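`N#CC[C:7]1=[CH:6][CH:2]=[CH:8][C@@H:9]1[SiH3:1]`

Si1-C8 is the bond to be made and Si1-C9 the bond to be broken, and in this single step the silyl group passes from ring carbon C9 to ring carbon C8. The reactant is `N#CCC1=CC=C[C@@H]1[SiH3]`, with the reacting atoms labelled `N#CC[C:7]1=[CH:6][CH:2]=[CH:8][C@@H:9]1[SiH3:1]`. It is a five-membered ring of carbon atoms holding two double bonds. Going round the ring, the atoms run C9, C7, C6, C2, C8 and back to C9. As drawn, C9 is the one saturated ring carbon and a stereocentre: it carries the silyl group and one hydrogen. The silicon atom Si1 bears three hydrogens and no other group. C7 carries the ring's other substituent, a cyanomethyl group, and it is a direct ring neighbour of C9, so the cyanomethyl group stands next to the carbon that the silyl group leaves. C8 is the other ring neighbour of C9, and it carries one hydrogen, as do C6 and C2.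

Within the ring, C6-C7 drops to a single bond and C8-C2 drops to a single bond, while C9-C7 rises to a double bond and C2-C6 rises to a double bond. The ring bond joining the two carbons that exchange the silyl group is drawn single at both ends of the step. The two drawings fix these ends and leave the path between them open.

The product is `N#CCC1=C[C@@H]([SiH3])C=C1`, labelled `N#CC[C:7]1=[CH:9][C@@H:8]([SiH3:1])[CH:2]=[CH:6]1`, again a five-membered carbon ring with two double bonds. Its saturated ring carbon and stereocentre is now C8, which carries the silyl group and its one hydrogen. C9 keeps its hydrogen and is now a doubly bonded ring carbon. The cyanomethyl group stays on C7, and C9 now stands between C7 and the silyl-bearing carbon. Product and reactant are isomers.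

This reaction's class has a card, which rests on 43 reactions of our own computing; each is, as drawn, a [1,5]-sigmatropic shift of a silyl group around a cyclopentadiene ring, and has a path that joins its two ends; all of them are computed here along the path that moves the silyl group from the saturated ring carbon to the neighbouring ring carbon on the side away from the ring's other group, and start from a 5-(dimethylsilyl)cyclopentadiene with a group at position 1, a 5-silylcyclopentadiene with a group at position 1 or a 5-(trimethylsilyl)cyclopentadiene with a group at position 1. A barrier counts from the minimum at the reactant end of the path; all energies are electronic, at ωB97M-V/def2-TZVP//B3LYP-D3(BJ)/def2-SVP in the gas phase. Eight of ten barriers of the card lie between 12.3 kcal/mol and 14.3 kcal/mol; the median is 12.8 kcal/mol. Tried on its own members, each left out in turn, the median of the others misses the calculated barrier by 0.7 kcal/mol on the mean; 91% of these estimates lie within two kcal/mol. This reaction's own estimate, made without it, is 12.8 kcal/mol. The calculation gives a barrier of 11.8 kcal/mol. Among the card's barriers this one lies under the lower end of the span that holds eight of ten. At 1.0 kcal/mol too high, the estimate's miss is about as large as the card's mean error of 0.7 kcal/mol. At the saddle point, for Si1-C8 the card's middle eight tenths run from 2.14 Å to 2.20 Å, the card's estimate is 2.15 Å, the calculated length 2.16 Å; for Si1-C9 the card's middle eight tenths run from 2.14 Å to 2.19 Å, the card's estimate is 2.16 Å, the calculated length 2.17 Å. The saddle point is central, judged by how far the bond changes have come.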